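One hydrogen caught the forecaster's eye at once in this reaction: `c1c(C#N)c(Cl)cc(-c2ccn(C[C@@H:1](C)NC(/C=C/C(=O)OC)=O)n2)c1.c1c2c(ccc1)C(=O)[N:9](C2=O)[O:4]>>N#Cc1ccc(-c2nn(cc2)C[C:1](C)NC(/C=C/C(=O)OC)=O)cc1Cl.C1(c2ccccc2C([N:9]1[OH:4])=O)=O`. The forecaster was given the structures, the bonds that change, the method and the questions, but no number. The drawing shows a hydrogen atom transfer to the phthalimide N-oxyl radical.

What has to be known before anything can be estimated? C1 carries H1, the amide nitrogen, a methyl group and the methylene bearing the pyrazole ring. What would the radical left at C1 be worth? The forecaster reasoned that the lone pair of the amide nitrogen would stabilise it. It thought the amide carbonyl would compete for that pair, so the help should be moderate.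

And what of the oxyl? The forecaster reasoned that the two imide carbonyl groups would make it strongly electrophilic, and it expected the carbon bearing nitrogen to act as a hydridic donor. It reasoned that partial charge transfer to the oxyl should stabilise the transition state. It thought the methylene on the azole nitrogen would weaken that polar help slightly. It expected some binding between the partners to be lost at the saddle point.

Where should the hydrogen sit at the top of the barrier? The forecaster reasoned that it should lie nearer O4 in absolute distance, since an oxygen-hydrogen bond would be intrinsically the shorter of the two. The forecaster inferred a single barrier from these points, and it guessed one length each for C1-H1 and H1-O4.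

What counts as a barrier here? Gas-phase electronic energy is meant, measured from the two partners' complex. OrbMol v2 (a neural network potential) supplied both energies and geometries. The potential imitates ωB97M-V with def2-TZVPD. A small network taught on like steps at the potential's target DFT level adjusted the electronic energies and left the geometries unchanged.

How high is the climb, then? The step faces a 21.8 kcal/mol barrier. The blind guess of 13.0 kcal/mol for the barrier lay 8.8 kcal/mol too low. Just one starting conformer and arrangement of the partners was followed.

And the balance between the two sides? The calculation returns an 11.4 kcal/mol reaction energy, between the minima at either end, where the products remain together as one complex.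

What does the oxyl's own N9-O4 bond show? The optimised structures have N9-O4 measuring 1.25 Å in the path's first minimum, an N9-O4 distance of 1.32 Å at the transition state and an N9-O4 distance of 1.36 Å at the product end of the path.

Where is H1 in the transition state? The carbon side comes next, with C1-H1 of length 1.09 Å at the reactant end and a C1-H1 distance of 1.32 Å in the transition state. The forecast of 1.31 Å for C1-H1 lay 0.01 Å too short.

That leaves the oxygen side, which shows H1-O4 measuring 1.22 Å at the saddle and an H1-O4 distance of 0.98 Å at the product end. The blind guess of 1.20 Å for H1-O4 at the transition state proved 0.02 Å too short. Electronic energies contain no zero-point energy, and a hydrogen moves in this step.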